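`C[c:8]1[cH:6][cH:7]c(=O)o[cH:2]1.Br[C:5]#[CH:1]>>C[C:8]1=[CH:6][C@H:7]2C(=O)O[C@@H:2]1[C:5](Br)=[CH:1]2`

`C[c:8]1[cH:6][cH:7]c(=O)o[cH:2]1.CC(C)(C)[C:5]#[CH:1]>>CC(C)(C)[C:5]1=[CH:1][C@@H:7]2C(=O)O[C@H:2]1[C:8](C)=[CH:6]2`

The two reactions drawn here belong to one class: read from left to right, each is a Diels-Alder reaction of a 2-pyrone with an alkyne.

One swap separates the two drawings: the bromo member has a bromine atom on C5 of the alkyne, the tert-butyl member a tert-butyl group on that same carbon. Everything else in the reactants is shared. The pyrone is a six-membered ring with one ring oxygen and one carbonyl group. Going round it from the carbonyl carbon: C7, C6, C8 carrying a methyl group, C2, then the ring oxygen. The alkyne is terminal: C1 carries hydrogen, C5 the changed group. In both members two bonds form, C7-C1 and C2-C5, and as drawn none breaks. In the drawn products C7-C6 and C8-C2 are down to single bonds, C6-C8 has risen to a double bond, and C1-C5 has dropped to a double bond. The changed group sits directly on a reacting atom: C5 gains its bond to C2. Each product is a bridged lactone with C7 and C2 as bridgeheads, linked by three two-atom bridges: the lactone's carbonyl carbon and oxygen, C6-C8 with the methyl group on C8, and C1-C5 with bromine or tert-butyl on C5.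

At 1.0 kcal/mol or less a gap counts as too close to call; all barriers here are electronic energies in the gas phase; a barrier means, for both members, the height above the separated molecules; both levels are asked on one set of geometries, optimised at B3LYP-D3(BJ)/def2-SVP.

The bromo member comes to a barrier of 26.9 kcal/mol at B3LYP/def2-SVP, the tert-butyl member to one of 30.8 kcal/mol; the bromo member's is the lower by 3.9 kcal/mol.

At B3LYP-D3(BJ)/def2-SVP the calculation gives 17.9 kcal/mol for the bromo member and 19.7 kcal/mol for the tert-butyl member; between the two lies a gap of 1.8 kcal/mol, the bromo member being the lower.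

With the change of level the bromo member's barrier moves by -9.0 kcal/mol and the tert-butyl member's by -11.1 kcal/mol; the tert-butyl member's barrier less the bromo member's makes a gap of +3.9 kcal/mol before the change and of +1.8 kcal/mol after, a move of 2.1 kcal/mol.

Over 533 counted pairs, made of 315 reactions of this class, the median size of a barrier's move is 9.3 kcal/mol, that of a gap's move 0.9 kcal/mol; 2.0 kcal/mol or less holds for eight of ten gaps; counted over the 329 pairs whose gap is called at B3LYP/def2-SVP: the same order at B3LYP-D3(BJ)/def2-SVP in 238, the other order in 6, too close to call in 85; the count holds this pair too.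

With a further pair of the class in view, the estimate of the gap at B3LYP-D3(BJ)/def2-SVP is the gap at B3LYP/def2-SVP, to within 2.0 kcal/mol in eight cases of ten; the barriers themselves move at least twice as far: 9.3 kcal/mol in the median against 0.9 kcal/mol; none of these numbers says how accurate either level is.

For this pair the gap's move is 2.1 kcal/mol: beyond the 2.0 kcal/mol of eight in ten; the bromo member has the lower barrier at B3LYP/def2-SVP and at B3LYP-D3(BJ)/def2-SVP alike: the order holds.

How often such an estimate holds was counted on some computed cases of the class; for further cases it may hold less often.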